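`C1CC1[N+:6](=[CH2:1])[O-:5].Cl[C:2]#[CH:8]`

Let us draw the ring in which the bonds change: five reacting atoms, with C1, N6 and O5 from `C1CC1[N+:6](=[CH2:1])[O-:5]` and C2 and C8 from `Cl[C:2]#[CH:8]`. In the three-atom unit, C1 is a methylene end, double-bonded to N6. N6 carries the formal positive charge and the cyclopropyl ring, and O5 carries the formal negative charge. In the other molecule a triple bond joins C2, which bears the chlorine, to C8, which bears the hydrogen.

The three-atom unit ends in C1 and O5, and the triple bond ends in C2 and C8. We can pair these ends in two ways, and that is our fork. Pairing C1 with the chlorine-bearing carbon gives the substituted carbon at carbon path, `C1CC1[N+:6](=[CH2:1])[O-:5].Cl[C:2]#[CH:8]>>Cl[C:2]1=[CH:8][O:5][N:6](C2CC2)[CH2:1]1`: C1-C2 and O5-C8 form, and the product is `Cl[C:2]1=[CH:8][O:5][N:6](C2CC2)[CH2:1]1`. Pairing O5 with the chlorine-bearing carbon gives the substituted carbon at oxygen path, `C1CC1[N+:6](=[CH2:1])[O-:5].Cl[C:2]#[CH:8]>>Cl[C:2]1=[CH:8][CH2:1][N:6](C2CC2)[O:5]1`: C1-C8 and O5-C2 form, and the product is `Cl[C:2]1=[CH:8][CH2:1][N:6](C2CC2)[O:5]1`. Keep an eye on C2: on one path its new partner is a carbon, on the other an oxygen, and the names of the paths come from that. So there are four new bonds on the board, two to a path, and the paths share none of them.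

Both products are five-membered rings, and they differ in where the chlorine stands: on the ring carbon next to C1 in the one, on the ring carbon next to O5 in the other. On either path C1-N6 drops to a single bond, the triple bond between C2 and C8 drops to a double bond, and the formal charges on N6 and O5 are gone.

We need one convention on the board now: the bond orders are of Wiberg's kind, in the IAO basis, at B3LYP-D3(BJ)/def2-SVP. Then our questions can stand. How far have the new bonds come at each transition state? How high is each barrier? Which of the two paths does the calculation favour?

We begin with the pairing that puts C1 on the chlorine-bearing carbon. The optimised structure has lengths of 2.15 Å for C1-C2 and 2.19 Å for O5-C8 at the transition state of the substituted carbon at carbon path. In terms of bond order, C1-C2 has covered 35% of the way to its product bond order, and O5-C8 has covered 25% of the way to its product bond order.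

Now the other pairing, where O5 meets the chlorine-bearing carbon and C1 meets C8. Here the optimised structure shows lengths of 2.21 Å for C1-C8 and 2.16 Å for O5-C2 at the transition state of the substituted carbon at oxygen path. As for bond order, C1-C8 has covered 32% of the way to its product bond order, and O5-C2 has covered 26% of the way to its product bond order.

Where do these two saddle points stand along their paths? The transition state is early in both paths.

With the geometries on the board, we turn to energies. The setting, unless another is named: electronic energy, ωB97M-V/def2-TZVP//B3LYP-D3(BJ)/def2-SVP, the gas phase, with a barrier measured from the separated molecules. Both paths start from the same pair of molecules, and we write their barriers side by side. From the substituted carbon at carbon path to the substituted carbon at oxygen path the barrier in electronic energy above the separated molecules at ωB97M-V/def2-TZVP//B3LYP-D3(BJ)/def2-SVP in the gas phase goes down by 1.4 kcal/mol, from 14.1 kcal/mol to 12.7 kcal/mol.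

Back to the fork we drew at the start: the substituted carbon at oxygen path is favoured over the substituted carbon at carbon path, of the paths computed.

Now we look again at the two product rings, each with its chlorine in its own place. For these rings, the reaction energy in electronic energy between the separate, relaxed molecules of the two sides at ωB97M-V/def2-TZVP//B3LYP-D3(BJ)/def2-SVP in the gas phase on the substituted carbon at oxygen path, -56.8 kcal/mol, is lower than that on the substituted carbon at carbon path, -55.4 kcal/mol.

A last line for the board concerns the method behind the geometries. The barrier in electronic energy above the separated molecules at B3LYP-D3(BJ)/def2-SVP in the gas phase on the substituted carbon at carbon path, 9.2 kcal/mol, and that on the substituted carbon at oxygen path, 8.4 kcal/mol, are about the same.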